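I start from what the forecaster could see. It had the drawn structures, the list of bonds that change, the level and the medium. It had no number of any kind. I put myself in the same place and read the structures.

The reactant is `C[C:7]1(C)[C:6](=O)[O:2][C:5]1(O)O`. I find a ring of four atoms in it. C7 carries two methyl groups. C6 is a carbonyl carbon. O2 is the ring oxygen. C5 carries two hydroxyl groups. The products are `O[C:5](O)=[O:2]` and `C[C:7](C)=[C:6]=O`. Two ring bonds are opposite each other, and both go. C5-C7 breaks. C6-O2 breaks. No new bond appears between the fragments. C7-C6 rises to a double bond, and C5-O2 rises to a double bond. That much is plain reading.

Now the forecast. The forecaster reasoned that stretching C5-C7 would put negative charge on C7 and positive charge on C5. It thought that C7 would bear this well next to the carbonyl group. It thought that C5 would be helped by the lone pairs of its three oxygen neighbours. The forecaster judged that opening C6-O2 instead would give a worse pair of charges. So it expected C5-C7 to be considerably stretched at the saddle point, and it expected C6-O2 to be only moderately elongated. For the barrier, the forecaster argued that losing a carbon-carbon bond and an acyl-oxygen bond in a single step would be costly. It expected the small ring to take something off that cost. With one bond advanced and the other only partly gone, the forecaster concluded that the transition state would lie midway between the two ends.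

Now I go through the calculation, item by item. I take geometry before energy. The carbon-carbon bond starts with a C5-C7 distance of 1.56 Å at the reactant end of the path. The optimised saddle point has a C5-C7 distance of 2.27 Å at the transition state. On this length, the forecast of 2.20 Å for C5-C7 was 0.07 Å too short, which counts as a hit. I commit to that and move to the ring oxygen. Its bond to the carbonyl carbon starts with a C6-O2 distance of 1.37 Å at the reactant end of the path. At the top of the path I find a C6-O2 distance of 1.61 Å at the transition state. The forecast of 1.75 Å for C6-O2 was 0.14 Å too long, which counts as a hit.

Next I ask how far the bonds have come. A convention is needed here: the charges are IAO charges and the bond orders are of Wiberg's kind, in the IAO basis, at B3LYP-D3(BJ)/def2-SVP. By this count, C5-C7 has made 68% of its change in bond order at the transition state, and C6-O2 has made 40% of its change in bond order. The average is my next step: the two breaking bonds have made 54% of their change in bond order on average. As to where the saddle point lies, the blind forecast that the transition state would be central holds: the transition state is central.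

The height remains. One more convention: unless something else is named, an energy here is an electronic energy at ωB97M-V/def2-TZVP on geometries from B3LYP-D3(BJ)/def2-SVP in the gas phase, and a barrier is counted from the minimum at the reactant end of the path. The climb out of the four-membered ring comes out as a barrier of 47.9 kcal/mol in electronic energy above the minimum at the reactant end of the path at ωB97M-V/def2-TZVP//B3LYP-D3(BJ)/def2-SVP in the gas phase. Regarding this height, the blind forecast of 40.0 kcal/mol for the barrier in electronic energy above the minimum at the reactant end of the path at ωB97M-V/def2-TZVP//B3LYP-D3(BJ)/def2-SVP in the gas phase was 7.9 kcal/mol too low.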